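`ClC(Cl)(Cl)[C:3](=[NH:4])[O:6][CH2:8]/[CH:2]=[CH:1]/c1ccoc1`

Read the drawing before believing anything said about it. A trichloromethyl group sits on C3, which also carries N4 and O6. C8 is a methylene end bound to O6, the alkene carbon C2 stands next to it, and C1, at the other end of that double bond, carries the furan ring. The whole step, as drawn, is `ClC(Cl)(Cl)[C:3](=[NH:4])[O:6][CH2:8]/[CH:2]=[CH:1]/c1ccoc1>>ClC(Cl)(Cl)[C:3]([NH:4][C@H:1](c1ccoc1)[CH:2]=[CH2:8])=[O:6]`.

The step drawn here, read from left to right, is a [3,3]-sigmatropic rearrangement of an allylic imidate to an amide (the Overman type).

N4-C1 forms and O6-C8 breaks. In the drawing C3-O6 rises to a double bond and C8-C2 rises to a double bond, while N4-C3 drops to a single bond and C2-C1 drops to a single bond.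

From these structures one would expect a barrier that heat could cross, but slowly. The forecaster reasoned that the trichloromethyl group would strongly favour the amide, so the transition state should come early. The forecaster thought an electron-poor carbon next to O6 would let O6-C8 run ahead of N4-C1. The forecaster expected a single stage through one transition state, with no intermediate along the way.

All of that needs checking. The transition state in the calculation is a chair, its reacting atoms in a ring of six. For the energies, the level is B3LYP-D3(BJ)/def2-SVP in the gas phase, the energies are given in electronic energy and a barrier is counted from the minimum at the reactant end of the path, unless something else is named. Throughout, the bond orders are of Wiberg's kind, in the IAO basis.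

Where do N4-C1 and O6-C8 stand on the climb? Once 4% of the stretch of the path in which the bonds change lies behind, the electronic energy at B3LYP-D3(BJ)/def2-SVP in the gas phase has come to 16.7 kcal/mol above the minimum at the reactant end of the path; N4-C1 measures 2.57 Å (bond order 0.04), O6-C8 measures 1.56 Å (0.79).

Where, then, does the transition state lie? 43% of the stretch of the path in which the bonds change lies before the transition state.

How high is the top? One answer is a barrier that comes to 34.9 kcal/mol above the minimum at the reactant end of the path, in electronic energy at ωB97M-V/def2-TZVP//B3LYP-D3(BJ)/def2-SVP in the gas phase. The path's own energies give a barrier that comes to 28.7 kcal/mol above the minimum at the reactant end of the path, in electronic energy at B3LYP-D3(BJ)/def2-SVP in the gas phase. The blind forecast of 27.0 kcal/mol for the barrier in electronic energy above the minimum at the reactant end of the path at B3LYP-D3(BJ)/def2-SVP in the gas phase turned out 1.7 kcal/mol too low, which counts as a hit.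

On where that top stands in the change of the bonds, the blind forecast that the transition state would be early does not hold: at the transition state the two forming and breaking bonds stand, on average, at 47% of their change in bond order; under 40% counts as early and over 60% as late, so it is central; the per cent of the stretch measures something else, the place on the way.

Which of N4-C1 and O6-C8 changes first? The blind forecast that O6-C8 would change before N4-C1 along the path holds: along the path O6-C8 changes before N4-C1. In numbers, O6-C8 reaches half of its change at 32% of the stretch of the path in which the bonds change, and N4-C1 reaches half of its change at 63% of that stretch.

How many stages does the path run in? The blind forecast that the path would run in one stage holds: along the path the bonds change in one stage.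

What remains of O6-C8 past the top, and how far has N4-C1 come? Once 75% of the stretch of the path in which the bonds change lies behind, the electronic energy at B3LYP-D3(BJ)/def2-SVP in the gas phase has come to 21.1 kcal/mol above the minimum at the reactant end of the path; N4-C1 measures 1.91 Å (bond order 0.62), O6-C8 measures 2.38 Å (0.08).

Be careful: the point at 75% of that stretch is not the path's end: its energy stands 34.0 kcal/mol above the minimum at the product end of the path. The calculation gives a reaction energy of -12.9 kcal/mol between the minima at the two ends of the path, in electronic energy at B3LYP-D3(BJ)/def2-SVP in the gas phase.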